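`C=CC[N+:6](=[CH2:2])[O-:8].FC(F)(F)[CH:4]=[CH2:7]>>C=CC[N:6]1[CH2:2][C@H:4](C(F)(F)F)[CH2:7][O:8]1`

`C=CC[N+:6](=[CH2:2])[O-:8].C1CC1[CH:4]=[CH2:7]>>C=CC[N:6]1[CH2:2][C@H:4](C2CC2)[CH2:7][O:8]1`

One class holds both reactions shown: taken from left to right as drawn, either one is a 1,3-dipolar cycloaddition of a nitrone to an alkene.

One group separates the two reactions: the trifluoromethyl member carries a trifluoromethyl group where the cyclopropyl member carries a cyclopropyl group. Each left-hand side holds two molecules. One is the nitrone, identical in both members, in which the positively charged N6 has a double bond to the methylene carbon C2, a single bond to the negatively charged O8, and an allyl group. The other is an alkene with the double bond C4-C7, where C7 is a terminal methylene carbon and C4 bears the changed group. Each right-hand side holds one molecule, with a five-membered ring running N6, C2, C4, C7, O8 and no formal charges. In both members the right-hand side has two new bonds, C2-C4 and O8-C7, which the left-hand side lacks. C2-N6 drops to a single bond, and C4-C7 drops to a single bond. The changed group is bonded directly to C4 on both sides, and C4 is thus itself an atom whose bonds change. On the left, C4 is an alkene carbon; on the right, it is the ring carbon bonded to C2 and C7.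

Only the level changes; the reaction energies stay electronic and in the gas phase; two reaction energies within 1.0 kcal/mol of each other are too close to call; otherwise the more negative one is named as the lower; reactants and products keep the structures optimised at B3LYP-D3(BJ)/def2-SVP, at whichever level their energy is computed; for both members the reaction energy is taken between the separate, relaxed molecules of the two sides, right-hand side less left-hand side. At M06-2X/def2-TZVP the reaction energy of the trifluoromethyl member is -37.0 kcal/mol and that of the cyclopropyl member -32.0 kcal/mol: a difference of 5.0 kcal/mol, and the trifluoromethyl member lies lower. The trifluoromethyl member's reaction energy at ωB97M-V/def2-TZVP amounts to -37.6 kcal/mol, the cyclopropyl member's to -33.3 kcal/mol; the difference comes to 4.3 kcal/mol, and the lower value belongs to the trifluoromethyl member. On paper, the cyclopropyl member's reaction forwards and the trifluoromethyl member's backwards add up to an exchange, whose energy is the cyclopropyl member's reaction energy less the trifluoromethyl member's. Putting ωB97M-V/def2-TZVP in place of M06-2X/def2-TZVP shifts the trifluoromethyl member's reaction energy by -0.6 kcal/mol and the cyclopropyl member's by -1.3 kcal/mol; with its sign, the difference is +5.0 kcal/mol before and +4.3 kcal/mol after the change, 0.7 kcal/mol apart. The count for this class covers 534 pairs built from 643 reactions: a pair's difference changes by a median of 0.3 kcal/mol, against 1.7 kcal/mol for a reaction energy alone, both as sizes; in eight pairs out of ten the change is 0.6 kcal/mol or less; a lower member can be named at M06-2X/def2-TZVP in 381 pairs: at ωB97M-V/def2-TZVP the same member is lower in 357, the other in none, and the call is too close in 24; this pair was itself counted for the class. Given a further pair from this class, the difference at M06-2X/def2-TZVP is kept as the estimate at ωB97M-V/def2-TZVP, with 0.6 kcal/mol either way covering eight cases out of ten; the lower member stays the lower in 357 of 381 pairs that can be ranked; a difference changes by 0.3 kcal/mol in the median, a reaction energy on its own shifts by 1.7 kcal/mol: at least twice as much; what is measured is the change of level, not the error of either level. Held against that rule, this pair's difference changes by 0.7 kcal/mol, outside the rule's 0.6 kcal/mol; the ranking is the same both times: the trifluoromethyl member lies lower at M06-2X/def2-TZVP and at ωB97M-V/def2-TZVP.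

How often such an estimate holds was counted on some computed cases of the class; for further cases it may hold less often.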